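`[Cl:3][C:9][Cl:4].C[C:8]#[CH:7]`

Two chlorines, Cl3 and Cl4, on C9; a hydrogen on C7; a methyl group on C8: that is everything sitting at the reacting atoms in `[Cl:3][C:9][Cl:4].C[C:8]#[CH:7]>>C[C:8]1=[CH:7][C@@:9]1([Cl:3])[Cl:4]`. The step drawn here, read from left to right, is an addition of a singlet carbene to an alkyne (a cyclopropene forms).

One reactant, `[Cl:3][C:9][Cl:4]`, is dichlorocarbene: C9 carries Cl3 and Cl4 and nothing else, two bonds in all on that carbon. The other, `[CH:7]#[C:8]C`, is propyne, three carbons in a row: the methyl carbon, which has no label and takes no part in any bond change, then C8, then C7 at the terminal end. C7 and C8 are joined by the triple bond, the one multiple bond in either reactant. Worth noting for later: the two alkyne carbons differ as drawn, with a hydrogen on C7 and a methyl group on C8.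

Now the bond changes. Two bonds form, C9-C7 and C9-C8, both to the carbene carbon. C7-C8 drops to a double bond. Cl3-C9 and C9-Cl4 are drawn single on both sides of the arrow, and both chlorines stay on C9. No bond breaks and no hydrogen shifts: every atom of both reactants ends up in the one product, `C[C:8]1=[CH:7][C:9]1([Cl:3])[Cl:4]`. What is new in it is a three-membered carbon ring of C7, C8 and C9, with the double bond inside the ring. C9 now bears four atoms, its two chlorines and the two other ring carbons, while C7 keeps its hydrogen and C8 its methyl group.

Barriers from the complex of the two partners, in electronic energy, in the gas phase, on geometries optimised at B3LYP-D3(BJ)/def2-SVP. The two molecules first bind to a complex that lies 4.3 kcal/mol below them at B3LYP-D3(BJ)/def2-SVP; the saddle point lies above that complex and 0.6 kcal/mol below the separated molecules: hence the barriers here count from the complex. Keep basis-set superposition in mind: with a double-zeta basis, partners that sit close use each other's basis functions, so the complex and the saddle point both come out a few kcal/mol too low relative to the separated molecules. +0.3 kcal/mol: by so much this step's barrier moves from B3LYP-D3(BJ)/def2-SVP, 3.7 kcal/mol, to B3LYP-D3(BJ)/def2-TZVP, 4.0 kcal/mol. Over 111 steps of the class, computed alike, that change has a median of +0.6 kcal/mol; its middle eight tenths run from 0.0 kcal/mol to +1.1 kcal/mol: this step lies inside that span. For a next step of this class computed alike: add the class's median to the barrier at B3LYP-D3(BJ)/def2-SVP and allow for 0.6 kcal/mol: in eight of ten or more of these steps the sum lay that near the barrier at B3LYP-D3(BJ)/def2-TZVP. For this step the sum is 4.3 kcal/mol and the barrier at B3LYP-D3(BJ)/def2-TZVP 4.0 kcal/mol: 0.3 kcal/mol apart, within the allowance; without the median added the miss is 0.3 kcal/mol; this step is one of the 111 steps counted.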